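`COC[C@@H:6]1[CH:7]=[C:1](C)[O:5]1`

Groups at the reacting atoms, read off the drawing: C1 carries a methyl group, C6 carries a methoxymethyl group and one hydrogen, C7 carries one hydrogen, and O5 carries nothing beyond its two ring bonds. As drawn: `COC[C@@H:6]1[CH:7]=[C:1](C)[O:5]1>>COC/[CH:6]=[CH:7]/[C:1](C)=[O:5]`. The step drawn here, read from left to right, is a four-electron ring opening of a 2H-oxete.

The reactant is a four-membered ring of one oxygen and three carbons. Going round it, O5 is bonded to C1 and to C6, C1 is double-bonded to C7, and C7 is singly bonded to C6. The ring oxygen and the methyl group therefore both sit on C1, an end of the ring double bond, and the hydrogen sits on the other end, C7. C6 is the saturated ring carbon and the one stereocentre of the reactant. The methoxymethyl group is attached to C6 through its methylene carbon, and its ether oxygen stands outside the ring and outside the bonds that change. Reactant and product are isomers, and no second molecule takes part.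

Four bonds change, and no bond forms between atoms that were unbonded. O5-C6 breaks, which opens the ring. O5-C1 rises to a double bond. C7-C6 rises to a double bond. C1-C7 drops to a single bond. The product is an open-chain methyl ketone with a new carbonyl at C1, and its new alkene carries the acetyl group on C7 and the methoxymethyl group on C6, trans to each other as drawn.

Both barriers are electronic energies in the gas phase, counted from the reactant at its lowest located minimum, on geometries from B3LYP-D3(BJ)/def2-SVP. Between M06-2X/def2-TZVP and ωB97M-V/def2-TZVP this step's barrier moves by -2.6 kcal/mol: from 27.1 kcal/mol to 24.5 kcal/mol. Its class, 206 steps computed alike, has a median of -2.7 kcal/mol for that change, with eight of ten from -3.1 kcal/mol to -2.3 kcal/mol: this step lies inside that span. A next step of this class computed alike: its barrier at M06-2X/def2-TZVP plus the class's median, give or take 0.4 kcal/mol, is what to expect at ωB97M-V/def2-TZVP: it held in eight of ten or more of these steps. On this step itself 27.1 kcal/mol with the median added gives 24.4 kcal/mol, 0.1 kcal/mol from the 24.5 kcal/mol at ωB97M-V/def2-TZVP: within that allowance.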